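`[H]/[N:2]=[CH:4]/[CH:3]=[CH:1]/[CH:8](N)[CH2:7][OH:10]`

I trace the ring of atoms in which the bonds change. At the saddle point the reacting atoms form a ring of eight: N2, C4, C3, C1, C8, C7, O10 and H10. I start from the reactant, `[H]/[N:2]=[CH:4]/[CH:3]=[CH:1]/[CH:8](N)[CH2:7][OH:10]`. The imine nitrogen N2 sits at one end of a chain. The hydroxyl group, O10 with H10, sits at the other end.

Now I walk round. H10 leaves oxygen, so O10-H10 breaks. It lands on nitrogen, so N2-H10 forms. The bond C8-C7 breaks, and that frees the methylene carbon with its oxygen. C7-O10 rises to a double bond. That fragment is `C=O`.

What remains is the chain. C8-C1 rises to a double bond. C1-C3 drops to a single bond. C4-C3 rises to a double bond. C4-N2 drops to a single bond. The chain ends as `N/C=C\C=C\N`, with an amino group at each end. Eight bonds change in one step. I commit to that count and move on.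

Now I need a height for this saddle point, and I fix my convention: barriers are counted from the minimum at the reactant end of the path; unless something else is named they are given in electronic energy, in the gas phase, at B3LYP-D3(BJ)/def2-SVP.

What is open? How high is the barrier at the geometry's own level? What do the other levels give? How much does the number move when the level changes? What does the dispersion term do?

I take the barriers. The calculation gives this answer for the fragmentation: with the saddle point and the minima on both sides kept as optimised at B3LYP-D3(BJ)/def2-SVP, the barrier in electronic energy above the minimum at the reactant end of the path in the gas phase comes to 40.9 kcal/mol at B3LYP-D3(BJ)/def2-SVP, 43.4 kcal/mol at B3LYP/def2-SVP, 49.2 kcal/mol at M06-2X/def2-TZVP and 49.8 kcal/mol at ωB97M-V/def2-TZVP.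

Next I take the reaction energies, level by level. For the geometry's own level the calculation gives a reaction energy of 6.4 kcal/mol in electronic energy between the minima at the two ends of the path at B3LYP-D3(BJ)/def2-SVP in the gas phase. Then comes a reaction energy of 6.2 kcal/mol in electronic energy between the minima at the two ends of the path at B3LYP/def2-SVP//B3LYP-D3(BJ)/def2-SVP in the gas phase. The third value is a reaction energy of 10.9 kcal/mol in electronic energy between the minima at the two ends of the path at M06-2X/def2-TZVP//B3LYP-D3(BJ)/def2-SVP in the gas phase. The fourth is a reaction energy of 12.0 kcal/mol in electronic energy between the minima at the two ends of the path at ωB97M-V/def2-TZVP//B3LYP-D3(BJ)/def2-SVP in the gas phase.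

Now the shifts. As for dispersion, at B3LYP-D3(BJ)/def2-SVP, in electronic energy, the D3(BJ) dispersion term lowers the barrier, counted from the minimum at the reactant end of the path, by 2.5 kcal/mol. Then I change level and find that going from B3LYP-D3(BJ)/def2-SVP to M06-2X/def2-TZVP//B3LYP-D3(BJ)/def2-SVP, in electronic energy in the gas phase, raises the barrier, counted from the minimum at the reactant end of the path, by 8.2 kcal/mol. For the remaining level the calculation says that going from B3LYP-D3(BJ)/def2-SVP to ωB97M-V/def2-TZVP//B3LYP-D3(BJ)/def2-SVP, in electronic energy in the gas phase, raises the barrier, counted from the minimum at the reactant end of the path, by 8.8 kcal/mol.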